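Question: which bonds are new and which are gone on the product side of the step `C[N+:6](=[CH2:3])[N-:7]C(=O)C(F)(F)F.c1cc([C:5]#[CH:4])ccn1>>C[N:6]1[CH2:3][C:5](c2ccncc2)=[CH:4][N:7]1C(=O)C(F)(F)F`?

Answer: the groups at the reacting atoms can be read off the two molecules on the left. In `[CH2:3]=[N+:6](C)[N-:7]C(=O)C(F)(F)F`, N6 carries a methyl group and the positive formal charge, C3 is a methylene end, and N7 carries the negative formal charge and a trifluoroacetyl group, whose carbonyl carbon is bonded directly to N7. In `[CH:4]#[C:5]c1ccncc1`, C4 is the terminal alkyne carbon with one hydrogen, and C5 is the internal alkyne carbon, bonded to a pyridine ring at the position opposite the ring nitrogen.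

As drawn, from left to right, this step is a 1,3-dipolar cycloaddition of an azomethine imine to an alkyne.

The right side holds one molecule, `C[N:6]1[CH2:3][C:5](c2ccncc2)=[CH:4][N:7]1C(=O)C(F)(F)F`, with a five-membered ring. Two bonds are new. C3-C5 joins the methylene end to the alkyne carbon that bears the pyridine ring. N7-C4 joins the acylated nitrogen to the alkyne carbon that bears the hydrogen. C3-N6, a double bond on the left, drops to a single bond. C5-C4, a triple bond on the left, is a double bond on the right. Both formal charges are gone from the drawing, and N6 and N7 are neutral in the product.

In this class two molecules become one; a single level serves throughout, B3LYP-D3(BJ)/def2-SVP in the gas phase, for geometries and harmonic frequencies too; each reaction energy is the difference between the separate, relaxed molecules of the two sides: what the product side has, less what the reactant side has. This step has an electronic reaction energy of -62.3 kcal/mol; with zero-point energy it stands at -58.1 kcal/mol: a correction of +4.2 kcal/mol. The correction is a change in zero-point energy, the energy that every vibration keeps even at absolute zero: where two molecules join, part of their translation and rotation turns into new vibrations, which add to the product side's zero-point energy. Class aside, over 22,029 computed steps in which two molecules become one, none larger than 28 non-hydrogen atoms, the median of the corrections is +4.5 kcal/mol and four in five fall between +3.4 kcal/mol and +5.6 kcal/mol; so a step of no known class is estimated by its electronic reaction energy plus 4.5 kcal/mol, with 1.1 kcal/mol as the margin. That count is mostly of cycloadditions, though, and a whole class of any kind can lie outside its margin. The 137 steps counted for this class have their median correction at +4.4 kcal/mol, and four in five of the corrections lie between +4.0 kcal/mol and +4.7 kcal/mol; this step lies inside that range. With the class known, add 4.4 kcal/mol to a further step's electronic reaction energy to get the one with zero-point energy, with a margin of 0.4 kcal/mol, that range's farthest reach from its median; both margins are on the correction between the two kinds of energy, neither on the level's own error. On this step, by the count of molecules alone, -62.3 kcal/mol plus 4.5 kcal/mol gives -57.8 kcal/mol, 0.3 kcal/mol from the computed -58.1 kcal/mol: inside the count's margin of 1.1 kcal/mol. The class's rule on this step: -62.3 kcal/mol plus 4.4 kcal/mol gives -57.9 kcal/mol, 0.2 kcal/mol from the computed -58.1 kcal/mol, inside the class's margin of 0.4 kcal/mol; of the two the class's rule lands nearer. B3LYP-D3(BJ)/def2-SVP puts this step's electronic reaction energy too low: on the same geometries ωB97M-V/def2-TZVP gives -59.1 kcal/mol.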